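Begin with the structures as drawn: `CO[c:2]1o[cH:9][cH:3][cH:5]1.C/[N:7]=[CH:1]/c1cccnc1>>CO[C@@:2]12O[C@@H:9]([CH:3]=[CH:5]1)[N:7](C)[C@@H:1]2c1cccnc1`. C2 of the furan ring carries a methoxy group, and the ring oxygen joins C2 to C9, which carries a hydrogen. In the other molecule, N7 carries a methyl group, while C1 carries a hydrogen and a pyridine ring. The new bonds are C2-C1 and C9-N7. In the product, C5-C3 rises to a double bond, while C2-C5, C3-C9 and C1-N7 each drop to a single bond. The step drawn here, read from left to right, is a hetero-Diels-Alder reaction of a diene with a heterodienophile. The transition state is exo, and its reacting atoms form a ring of six atoms.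

How high is the barrier to this step? And what must be fixed before that question has an answer: which energy, which method, which surroundings? Here the level is ωB97M-V/def2-TZVP//B3LYP-D3(BJ)/def2-SVP in the gas phase, energies are told in electronic energy and a barrier is measured from the separated molecules, save where something else is named. The calculation gives the step a barrier of 27.0 kcal/mol in electronic energy above the separated molecules at ωB97M-V/def2-TZVP//B3LYP-D3(BJ)/def2-SVP in the gas phase.

Is the bare electronic energy enough? Zero-point energy is the vibrational energy that molecules keep even at the lowest possible temperature. Adding this term leads to a barrier of 28.0 kcal/mol in electronic energy with zero-point energy above the separated molecules at ωB97M-V/def2-TZVP//B3LYP-D3(BJ)/def2-SVP in the gas phase. What of enthalpy? Here the step has a barrier of 27.4 kcal/mol in enthalpy above the separated molecules at ωB97M-V/def2-TZVP//B3LYP-D3(BJ)/def2-SVP in the gas phase. Free energy is the next thing to ask for, and the step then shows a barrier of 42.1 kcal/mol in free energy (harmonic, 1 atm) above the separated molecules at ωB97M-V/def2-TZVP//B3LYP-D3(BJ)/def2-SVP in the gas phase. The comparison can also be made at the geometry's own level, where the barrier, counted from the separated molecules, rises by 15.1 kcal/mol when free energy (harmonic, 1 atm) takes the place of electronic energy at B3LYP-D3(BJ)/def2-SVP in the gas phase. Does the handling of the low modes matter? With that treatment, the figure is a barrier of 42.6 kcal/mol in free energy (low modes after Grimme, 1 atm) above the separated molecules at ωB97M-V/def2-TZVP//B3LYP-D3(BJ)/def2-SVP in the gas phase. And the standard state? Passing to it from the harmonic figure gives a barrier of 40.2 kcal/mol in free energy (harmonic, 1 M) above the separated molecules at ωB97M-V/def2-TZVP//B3LYP-D3(BJ)/def2-SVP in the gas phase. With both choices made, the step has a barrier of 40.7 kcal/mol in free energy (low modes after Grimme, 1 M) above the separated molecules at ωB97M-V/def2-TZVP//B3LYP-D3(BJ)/def2-SVP in the gas phase.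

How far does the answer depend on the method? Take the same structures and change only the energy calculation: keeping the structures of the saddle point and of the minima on both sides as B3LYP-D3(BJ)/def2-SVP gave them, the barrier in electronic energy above the separated molecules in the gas phase is 21.3 kcal/mol at B3LYP-D3(BJ)/def2-SVP, 23.6 kcal/mol at M06-2X/6-311+G(d,p), 22.3 kcal/mol at M06-2X/6-31G(d), 29.5 kcal/mol at ωB97X-D/def2-TZVP and 27.0 kcal/mol at ωB97M-V/def2-TZVP. What do two of these come to against the geometry's own level? For the first, with B3LYP-D3(BJ)/def2-SVP as the reference, M06-2X/6-311+G(d,p)//B3LYP-D3(BJ)/def2-SVP gives a barrier, counted from the separated molecules, that is 2.3 kcal/mol higher, in electronic energy in the gas phase. For the second, with B3LYP-D3(BJ)/def2-SVP as the reference, ωB97X-D/def2-TZVP//B3LYP-D3(BJ)/def2-SVP gives a barrier, counted from the separated molecules, that is 8.2 kcal/mol higher, in electronic energy in the gas phase.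

Does a surrounding continuum move the barrier? One solvent comes first: the barrier, counted from the separated molecules, rises by 1.3 kcal/mol on the way from the gas phase into a conductor-like polarizable continuum model of toluene, at B3LYP-D3(BJ)/def2-SVP, in electronic energy, and the barrier, counted from the separated molecules, rises by 1.1 kcal/mol on the way from the gas phase into the SMD (solvation model based on density) continuum model of toluene, at B3LYP-D3(BJ)/def2-SVP, in electronic energy. Then comes the other: the barrier, counted from the separated molecules, rises by 2.4 kcal/mol on the way from the gas phase into a conductor-like polarizable continuum model of acetonitrile, at B3LYP-D3(BJ)/def2-SVP, in electronic energy, and the barrier, counted from the separated molecules, rises by 1.8 kcal/mol on the way from the gas phase into the SMD (solvation model based on density) continuum model of acetonitrile, at B3LYP-D3(BJ)/def2-SVP, in electronic energy.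

Where does the step lead? The step has a reaction energy that comes to 9.6 kcal/mol in electronic energy between the minima at the two ends of the path at B3LYP-D3(BJ)/def2-SVP in the gas phase. It also has a reaction energy that comes to 2.9 kcal/mol in electronic energy between the minima at the two ends of the path at ωB97M-V/def2-TZVP//B3LYP-D3(BJ)/def2-SVP in the gas phase.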